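Let us begin with what stands on the board: `COC[C:1]1([C:7](=[O:3])[N-:9][O:8][C:2](C)=O)CCC1>>COC[C:1]1([N:9]=[C:7]=[O:3])CCC1.C[C:2](=O)[O-:8]`. On the left we have a single anion. The drawn molecule holds a four-membered carbon ring. One ring carbon, C1, carries a methoxymethyl group and the carbonyl carbon C7. C7 is double-bonded to O3 and single-bonded to N9, and N9 bears the formal negative charge. N9 is also bonded to O8, and O8 carries the acetyl group through C2.

Now to the right side of the arrow. The bond C1-N9 forms, C1-C7 breaks, and N9-O8 breaks, so one bond forms and two break. C7-N9 rises to a double bond. O8 stays on C2 and departs as part of the carboxylate ion.

The step drawn here, read from left to right, is a Lossen rearrangement of an O-acyl hydroxamate anion to an isocyanate and a carboxylate ion.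

Two questions are open for us. How high is the saddle point that carries C1 from C7 to N9? And how does that height vary with the kind of energy we quote?

We fix our convention before we write any energy: unless something else is named, an energy here is an electronic energy at ωB97M-V/def2-TZVP on geometries from B3LYP-D3(BJ)/ma-def2-SVP (with p functions on hydrogen) in a conductor-like polarizable continuum model of water and a barrier is counted from the minimum at the reactant end of the path; the geometries were optimised in that medium too. We start from the bare electronic energy, where the calculation finds a barrier that comes to 30.4 kcal/mol above the minimum at the reactant end of the path, in electronic energy at ωB97M-V/def2-TZVP//B3LYP-D3(BJ)/ma-def2-SVP (with p functions on hydrogen) in a conductor-like polarizable continuum model of water.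

Zero-point energy is the next term to bring in, and with it we write down a barrier that comes to 27.6 kcal/mol above the minimum at the reactant end of the path, in electronic energy with zero-point energy at ωB97M-V/def2-TZVP//B3LYP-D3(BJ)/ma-def2-SVP (with p functions on hydrogen) in a conductor-like polarizable continuum model of water. Enthalpy comes next, with a barrier that comes to 28.2 kcal/mol above the minimum at the reactant end of the path, in enthalpy at ωB97M-V/def2-TZVP//B3LYP-D3(BJ)/ma-def2-SVP (with p functions on hydrogen) in a conductor-like polarizable continuum model of water. For free energy, the board now carries a barrier that comes to 26.1 kcal/mol above the minimum at the reactant end of the path, in free energy (harmonic, 1 atm) at ωB97M-V/def2-TZVP//B3LYP-D3(BJ)/ma-def2-SVP (with p functions on hydrogen) in a conductor-like polarizable continuum model of water.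

The low modes are our next concern. The treatment after Grimme gives each vibration an entropy between that of a harmonic oscillator and that of a free rotor, closer to the rotor the softer the vibration, while zero-point energy and enthalpy stay harmonic. With that treatment we have a barrier that comes to 26.7 kcal/mol above the minimum at the reactant end of the path, in free energy (low modes after Grimme, 1 atm) at ωB97M-V/def2-TZVP//B3LYP-D3(BJ)/ma-def2-SVP (with p functions on hydrogen) in a conductor-like polarizable continuum model of water.

Last comes the standard state. The harmonic treatment then gives a barrier that comes to 26.1 kcal/mol above the minimum at the reactant end of the path, in free energy (harmonic, 1 M) at ωB97M-V/def2-TZVP//B3LYP-D3(BJ)/ma-def2-SVP (with p functions on hydrogen) in a conductor-like polarizable continuum model of water. The treatment after Grimme gives a barrier that comes to 26.7 kcal/mol above the minimum at the reactant end of the path, in free energy (low modes after Grimme, 1 M) at ωB97M-V/def2-TZVP//B3LYP-D3(BJ)/ma-def2-SVP (with p functions on hydrogen) in a conductor-like polarizable continuum model of water.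

Where does the step lead, with the isocyanate and the carboxylate ion on the right of the arrow? The step has a reaction energy that comes to -31.6 kcal/mol between the minima at the two ends of the path, in electronic energy at ωB97M-V/def2-TZVP//B3LYP-D3(BJ)/ma-def2-SVP (with p functions on hydrogen) in a conductor-like polarizable continuum model of water. It also has a reaction energy that comes to -37.1 kcal/mol between the minima at the two ends of the path, in electronic energy at B3LYP-D3(BJ)/ma-def2-SVP (with p functions on hydrogen) in a conductor-like polarizable continuum model of water.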